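`COC(=O)[C@@:6]12[C@@H](C(F)(F)C(F)(F)F)C[C@@H:9]([CH:7]=[CH:2]1)[O:5][C:3]2=O`

C6 carries the methyl ester group and is bonded to C3, the lactone carbonyl carbon, and to C2, which is double-bonded to C7. The carbon next to C6 carries the pentafluoroethyl group. C9 is bonded to C7, to the lactone oxygen O5 and to a methylene group. The lactone bridge of C3 and O5 thus links C6 to C9.

Which bonds change? The step as drawn runs `COC(=O)[C@@:6]12[C@@H](C(F)(F)C(F)(F)F)C[C@@H:9]([CH:7]=[CH:2]1)[O:5][C:3]2=O>>COC(=O)[C:6]1=[CH:2][CH:7]=[CH:9]C[C@@H]1C(F)(F)C(F)(F)F.O=[C:3]=[O:5]`. As drawn, from left to right, this step is a retro-Diels-Alder loss of carbon dioxide from the bicyclic adduct of a 2-pyrone and an alkene. C6-C3 breaks. C9-O5 breaks. C6-C2 rises to a double bond, C7-C9 rises to a double bond, O5-C3 rises to a double bond, and C2-C7 drops to a single bond. C3 and O5 leave as carbon dioxide, and the six-membered ring that remains holds a conjugated diene bearing the ester.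

What should this cost, and what should it return? From the structures one would expect the ester on C6 to accept negative charge along the path. The forecaster reasoned that the ester should conjugate with the new diene and lower the saddle. It expected the pentafluoroethyl group to do little to the barrier. The forecaster thought that opening the bicyclic lactone should release energy. It reasoned that a cyclic ester would be traded for a strong pi bond in carbon dioxide and two ring double bonds. It expected the step to run downhill.

How high is the barrier? The level is ωB97M-V/def2-TZVP//B3LYP-D3(BJ)/def2-SVP in the gas phase and the energies are given in electronic energy, unless something else is named; a barrier is counted from the reactant at its lowest located minimum. The calculation finds a barrier of 35.9 kcal/mol in electronic energy above the reactant at its lowest located minimum at ωB97M-V/def2-TZVP//B3LYP-D3(BJ)/def2-SVP in the gas phase. The blind forecast of 31.0 kcal/mol for the barrier in electronic energy above the reactant at its lowest located minimum at ωB97M-V/def2-TZVP//B3LYP-D3(BJ)/def2-SVP in the gas phase came out 4.9 kcal/mol too low.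

What do the other kinds of energy make of the same saddle point? Zero-point energy enters with a barrier of 33.4 kcal/mol in electronic energy with zero-point energy above the reactant at its lowest located minimum at ωB97M-V/def2-TZVP//B3LYP-D3(BJ)/def2-SVP in the gas phase. The step to enthalpy yields a barrier of 33.7 kcal/mol in enthalpy above the reactant at its lowest located minimum at ωB97M-V/def2-TZVP//B3LYP-D3(BJ)/def2-SVP in the gas phase. Free energy comes next, with a barrier of 33.6 kcal/mol in free energy (harmonic, 1 atm) above the reactant at its lowest located minimum at ωB97M-V/def2-TZVP//B3LYP-D3(BJ)/def2-SVP in the gas phase. Its counterpart at the other standard state is a barrier of 33.6 kcal/mol in free energy (harmonic, 1 M) above the reactant at its lowest located minimum at ωB97M-V/def2-TZVP//B3LYP-D3(BJ)/def2-SVP in the gas phase. The treatment of low modes after Grimme gives each vibration an entropy between that of a harmonic oscillator and that of a free rotor, closer to the rotor the softer the vibration, while zero-point energy and enthalpy stay harmonic. That treatment yields a barrier of 33.3 kcal/mol in free energy (low modes after Grimme, 1 atm) above the reactant at its lowest located minimum at ωB97M-V/def2-TZVP//B3LYP-D3(BJ)/def2-SVP in the gas phase. Changing the standard state then leaves a barrier of 33.3 kcal/mol in free energy (low modes after Grimme, 1 M) above the reactant at its lowest located minimum at ωB97M-V/def2-TZVP//B3LYP-D3(BJ)/def2-SVP in the gas phase.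

Where does the step lead? The path closes with a reaction energy in electronic energy between the minima at the two ends of the path at ωB97M-V/def2-TZVP//B3LYP-D3(BJ)/def2-SVP in the gas phase that comes to -12.9 kcal/mol. Beside it stands a reaction energy in electronic energy between the minima at the two ends of the path at B3LYP-D3(BJ)/def2-SVP in the gas phase that comes to -17.3 kcal/mol. The products apart show a reaction energy in electronic energy between the separate, relaxed molecules of the two sides at ωB97M-V/def2-TZVP//B3LYP-D3(BJ)/def2-SVP in the gas phase that comes to -7.5 kcal/mol. The blind forecast of -13.0 kcal/mol for the reaction energy in electronic energy between the separate, relaxed molecules of the two sides at ωB97M-V/def2-TZVP//B3LYP-D3(BJ)/def2-SVP in the gas phase came out 5.5 kcal/mol too low.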